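Two bonds have to break in `COC(=O)[C:5]1=[C:2](F)[CH2:7][C:3](=[O:4])[CH2:9]1>>COC(=O)[C:5]([C:2](F)=[CH2:7])=[CH2:9].[C-:3]#[O+:4]`: C7-C3 and C9-C3. The step drawn here, read from left to right, is a cheletropic loss of carbon monoxide from a cyclic ketone to a diene. The reactant is a five-membered ring of C5, C2, C7, C3 and C9. It is a cyclic ketone: the carbonyl carbon C3 carries O4 and is bonded to two methylene carbons, C7 and C9. The ring's one carbon-carbon double bond joins C5 and C2. C2 bears a fluorine atom, and C5 bears the methyl ester group through its carbonyl carbon. C3 has no bonds beyond those to C7, C9 and O4, so cutting C7-C3 and C9-C3 frees it as a separate molecule, carbon monoxide, drawn with a triple bond between C3 and O4, a formal negative charge on C3 and a formal positive charge on O4. The open chain is a diene with a four-carbon backbone: C7-C2 rises to a double bond, C5-C9 rises to a double bond, and C2-C5 drops to a single bond. C7 and C9 now stand as methylene ends. In this class one molecule passes through the saddle point; level, geometries and harmonic frequencies: B3LYP-D3(BJ)/def2-SVP, gas phase; both barriers count from the reactant at its lowest located minimum. The zero-point energy is the vibrational energy left at absolute zero; the saddle point's share less the starting point's is added to the electronic barrier. In electronic energy the barrier is 54.1 kcal/mol, with zero-point energy 51.5 kcal/mol: this step's correction comes to -2.6 kcal/mol. 386 steps counted for the class: a median correction of -2.5 kcal/mol, four in five between -2.8 kcal/mol and -2.3 kcal/mol; this step's correction lies inside that range. To estimate a further step of this class, take 2.5 kcal/mol off its electronic barrier and expect to be within 0.3 kcal/mol, as for at least four in five counted steps. On this step the rule predicts 51.6 kcal/mol, the calculation finds 51.5 kcal/mol, 0.1 kcal/mol away, inside the margin.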